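What can be read off the drawings before any energy is asked for? In `CO[c:7]1[cH:6][cH:1]o[cH:3]1` a five-membered ring holds one oxygen, joined to C1 and to C3, and a methoxy group sits on C7, the neighbour of C3. In `CC(=O)/[CH:5]=[CH:4]/Cl` the double bond C4-C5 bears a chlorine on C4 and an acetyl group on C5. The product `CO[C:7]1=[CH:6][C@@H:1]2O[C@H:3]1[C@H:5](C(C)=O)[C@H:4]2Cl` shows what has to happen. C1-C4 forms and C3-C5 forms, and the ring oxygen ends up as a bridge between C1 and C3. The reacting atoms make a ring of six at the transition state, which is endo and has the carbonyl of the acetyl group s-cis to the double bond C4-C5.

How high should the climb be? The forecaster reasoned that the methoxy group would help the ring and the acetyl group would help the alkene. It thought that the pairing of ends as drawn would run somewhat against the electronic preference and should cost some barrier. The forecaster expected the chlorine on C4 to add a further cost. For the reaction energy, the forecaster reasoned that two new sigma bonds would pay, but that the special stabilisation of the ring would have to be given up.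

What has to be fixed before a number means anything? Here energies are given in electronic energy at ωB97M-V/def2-TZVP//B3LYP-D3(BJ)/def2-SVP in the gas phase, unless something else is named, and a barrier is counted from the separated molecules. For the saddle point the calculation finds a barrier in electronic energy above the separated molecules at ωB97M-V/def2-TZVP//B3LYP-D3(BJ)/def2-SVP in the gas phase that comes to 13.9 kcal/mol. On the climb, the blind forecast of 19.0 kcal/mol for the barrier in electronic energy above the separated molecules at ωB97M-V/def2-TZVP//B3LYP-D3(BJ)/def2-SVP in the gas phase lies 5.1 kcal/mol over the calculated value. The blind forecast of -14.0 kcal/mol for the reaction energy in electronic energy between the separate, relaxed molecules of the two sides at ωB97M-V/def2-TZVP//B3LYP-D3(BJ)/def2-SVP in the gas phase lies 7.4 kcal/mol over the calculated value.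

From where else can the same saddle point be counted? The two partners form a complex, and from that zero the calculation has a barrier in electronic energy above the complex of the two partners at ωB97M-V/def2-TZVP//B3LYP-D3(BJ)/def2-SVP in the gas phase that comes to 20.1 kcal/mol.

What do other levels make of the same geometries? Side by side, on the geometries optimised at B3LYP-D3(BJ)/def2-SVP, the saddle point's and those of the minima on both sides, the barrier in electronic energy above the separated molecules in the gas phase comes to 8.8 kcal/mol at B3LYP-D3(BJ)/def2-SVP, 11.0 kcal/mol at M06-2X/6-311+G(d,p), 5.9 kcal/mol at PBE0-D3(BJ)/def2-SVP and 13.9 kcal/mol at ωB97M-V/def2-TZVP. Against the level of the geometry itself, in electronic energy in the gas phase, the change from B3LYP-D3(BJ)/def2-SVP to M06-2X/6-311+G(d,p)//B3LYP-D3(BJ)/def2-SVP raises the barrier, counted from the separated molecules, by 2.2 kcal/mol. The other shift has the opposite sign: in electronic energy in the gas phase, the change from B3LYP-D3(BJ)/def2-SVP to PBE0-D3(BJ)/def2-SVP//B3LYP-D3(BJ)/def2-SVP lowers the barrier, counted from the separated molecules, by 2.8 kcal/mol.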